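`C/[N:8]=[CH:1]/[CH:2]=[CH:3]\[O:4][C:5](=O)c1ccc(F)cc1`

Start with what the drawing itself commits to. N8 carries a methyl group and stands double-bonded to C1. C5 is a carbonyl carbon that bears a fluorophenyl ring and is tied to O4. O4 sits on C3, C3 is double-bonded to C2, and C2 is joined to C1. Drawn in full, the step is `C/[N:8]=[CH:1]/[CH:2]=[CH:3]\[O:4][C:5](=O)c1ccc(F)cc1>>C[N:8](/[CH:1]=[CH:2]\[CH:3]=[O:4])[C:5](=O)c1ccc(F)cc1`. The step drawn here, read from left to right, is a 1,5-shift of an acyl group from oxygen to nitrogen. N8-C5 forms and O4-C5 breaks. C3-O4 rises to a double bond, and so does C1-C2. N8-C1 drops to a single bond, and so does C2-C3.

What might one suppose from this alone? The forecaster reasoned that the change from enol ester to amide should release energy, which would pull the transition state toward the reactant side. The forecaster argued that the need for a tetrahedral carbon at C5 would push the other way, so the transition state should be central. The forecaster judged that addition of the imine nitrogen should be the demanding part. One would expect N8 to add to C5 first and O4-C5 to stretch only then; the forecaster pictured this as one transition state on a path with two stages. The forecaster reasoned that the barrier should be set by a neutral nucleophile acting in the gas phase with no outside help.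

Each claim now goes before the calculation. Unless something else is named, an energy here is an electronic energy at B3LYP-D3(BJ)/def2-SVP in the gas phase, and a barrier is counted from the minimum at the reactant end of the path. By bond order is meant the Wiberg bond order in the IAO basis.

How far apart do N8 and C5 stand near the start of the stretch in which the bonds change, and how firmly is O4 tied to C5? At 1% of the stretch of the path in which the bonds change the electronic energy at B3LYP-D3(BJ)/def2-SVP in the gas phase is 2.7 kcal/mol above the minimum at the reactant end of the path, with N8-C5 at 2.39 Å (bond order 0.08), O4-C5 at 1.40 Å (0.93).

Where does the transition state lie? The transition state comes at 36% of the stretch of the path in which the bonds change. How far have the bond changes come there? The blind forecast that the transition state would be central does not hold: judged by how far the bond changes have come at the transition state, 37% on average (under 40% early, over 60% late), the transition state is early; the per cent of the stretch says where it lies on the way, which is another measure.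

Do N8-C5 and O4-C5 change together or one after the other? N8-C5 reaches half of its change at 38% of the stretch of the path in which the bonds change. And the bond that breaks? O4-C5 reaches half of its change at 47% of that stretch. On the sequence of the two, the blind forecast that N8-C5 would change before O4-C5 along the path has the numbers leaning its way: they put N8-C5 ahead, though not by enough on every measure for a firm call.

And the shape of the path? The forecast that the path would run in two stages does not hold: the path has a single stage.

Further on, what ties C5 to N8 and to O4? At 50% of the stretch of the path in which the bonds change the electronic energy at B3LYP-D3(BJ)/def2-SVP in the gas phase is 6.0 kcal/mol above the minimum at the reactant end of the path, with N8-C5 at 1.58 Å (bond order 0.75), O4-C5 at 1.76 Å (0.43). The point at 50% of that stretch is not the path's end: its energy stands 11.4 kcal/mol above the minimum at the product end of the path. The calculation puts the step at a -5.4 kcal/mol reaction energy in electronic energy between the minima at the two ends of the path at B3LYP-D3(BJ)/def2-SVP in the gas phase.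

How high is the barrier? The calculation finds a 10.1 kcal/mol barrier in electronic energy above the minimum at the reactant end of the path at ωB97M-V/def2-TZVP//B3LYP-D3(BJ)/def2-SVP in the gas phase. Beside it stands an 8.5 kcal/mol barrier in electronic energy above the minimum at the reactant end of the path at B3LYP-D3(BJ)/def2-SVP in the gas phase. The blind forecast of 27.0 kcal/mol for the barrier in electronic energy above the minimum at the reactant end of the path at B3LYP-D3(BJ)/def2-SVP in the gas phase came out 18.5 kcal/mol too high.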